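`C[C:8]1(C)[CH2:1][CH2:5][CH2:2]1`

The bonds in question are C8-C2, C1-C5, C8-C1 and C5-C2, in the reaction `C[C:8]1(C)[CH2:1][CH2:5][CH2:2]1>>C[C:8](C)=[CH2:1].[CH2:5]=[CH2:2]`. The bonds that change in this step: two carbon-carbon bonds break and two carbon-carbon single bonds become double bonds; the members of its class, steps that start from one molecule, drawn from two public data sets and recomputed here, share this pattern. In the steps of one class the same bonds change and the same ones share an atom; the members have at most 10 non-hydrogen atoms.

The reactant, `C[C:8]1(C)[CH2:1][CH2:5][CH2:2]1`, is a saturated hydrocarbon of six carbon atoms: a cyclobutane with both of its methyl groups on one ring carbon. Its four-membered ring runs from C8 through C1, C5 and C2 and back to C8, and all of its links are single bonds. C8 is a quaternary centre that carries the two methyl groups and no hydrogen. C1, C5 and C2 are methylene carbons, each with two hydrogens, and C5 is the one ring atom with no bond to C8. Two ring bonds that share no atom are lost: C8-C2 breaks, and C1-C5 breaks. Each of the two ring bonds between them changes in the other sense: C8-C1 rises to a double bond, and C5-C2 rises to a double bond. One molecule thus gives two. The new double bond between C8 and C1 belongs to isobutene, `[CH2:1]=[C:8](C)C`, where C8 bears the two methyl groups and C1 is a methylene end. The new double bond between C5 and C2 belongs to ethene, `[CH2:5]=[CH2:2]`, with a methylene end at each carbon. At the saddle point the reacting atoms C8, C1, C5 and C2 form a ring of four atoms.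

Both barriers count from the minimum at the reactant end of the path, at B3LYP-D3(BJ)/def2-SVP, with geometries and harmonic frequencies of that level, as an ideal gas at 298.15 K and 1 atm; in this class one molecule passes through the saddle point. Zero-point energy, thermal enthalpy and entropy all change on the way up; the first two changes, and minus the temperature times the third, make the electronic barrier a free energy of activation. This step's barrier: 94.9 kcal/mol in electronic energy, 90.2 kcal/mol in free energy; the correction is -4.7 kcal/mol. The entropy term alone comes to -0.8 kcal/mol: a single molecule keeps its translation and nearly all its rotation on the way to the saddle point. The class is counted over 63 steps: their median correction is -3.3 kcal/mol, and four in five of them fall between -5.0 kcal/mol and -1.7 kcal/mol; the step told here lies inside that range. With only the electronic barrier of a further step in hand: take off 3.3 kcal/mol, keep 1.7 kcal/mol as margin; at least four of five counted steps lay inside. What the median correction gives here, 91.6 kcal/mol, misses the computed 90.2 kcal/mol by 1.4 kcal/mol: inside the margin.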